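Start with what is drawn: `CC[C@:7]1(C2CCC2)[CH2:6][C:1](=O)[O:3]1`. The ring has four atoms: C7, C6, C1 and O3. C7 is a fully substituted ring carbon; it carries an ethyl group and a cyclobutyl group, and it is bonded to the ring oxygen O3. C6, its neighbour in the ring, is a bare methylene with no substituent at all. C1 is the carbonyl carbon, with its exocyclic oxygen, and it closes the four-membered lactone ring through O3.

Two cuts across this ring are possible, and each takes out a pair of opposite ring bonds. The loss of carbon dioxide is `CC[C@:7]1(C2CCC2)[CH2:6][C:1](=O)[O:3]1>>CC[C:7](C1CCC1)=[CH2:6].O=[C:1]=[O:3]`. Here C6-C1 and C7-O3 break, C6-C7 rises to a double bond and O3-C1 rises to a double bond, which leaves the alkene `C=C(CC)C1CCC1` and `O=C=O`. The loss of a ketene takes the other pair: `CC[C@@:7]1(C2CCC2)[CH2:6][C:1](=O)[O:3]1>>CC[C:7](C1CCC1)=[O:3].O=[C:1]=[CH2:6]`. Now C6-C7 and O3-C1 break, C6-C1 rises to a double bond and C7-O3 rises to a double bond, which leaves the ketone `CC[C:7](=[O:3])C1CCC1` and the ketene `[CH2:6]=[C:1]=O`. The lactones drawn for the two paths are mirror images, but either enantiomer can take either path. Neither cut touches the cyclobutyl ring or the ethyl group, and both stay on C7 through to the product. The exocyclic oxygen stays on C1 in both.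

What might one expect from the structures alone? The forecaster reasoned that C7-O3 would stretch on the carbon dioxide path and that C7 would take on cation-like character. It reasoned that the ethyl and cyclobutyl groups would stabilise that centre. The forecaster thought that carbon dioxide would be a very stable fragment whose formation would already be felt in the transition state. The forecaster argued that the ketene path would put developing charge on C6 with no substituent to stabilise it. It reasoned that ketene would be a much less stable fragment than carbon dioxide. The forecaster thought that O3-C1 would also cost more to cleave. The forecaster expected that the loss of carbon dioxide path would have the lower barrier, and it judged that a clear gap would separate the two barriers.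

Unless something else is named, an energy here is an electronic energy at ωB97M-V/def2-TZVP on geometries from B3LYP-D3(BJ)/def2-SVP in the gas phase, and a barrier is counted from the reactant at its lowest located minimum. On the order of the two barriers, the blind forecast that the loss of carbon dioxide path would have the lower barrier holds: the barrier in electronic energy above the reactant at its lowest located minimum at ωB97M-V/def2-TZVP//B3LYP-D3(BJ)/def2-SVP in the gas phase on the loss of a ketene path, 55.1 kcal/mol, is higher than that on the loss of carbon dioxide path, 36.8 kcal/mol. The blind forecast of 12.0 kcal/mol for the gap by which the loss of carbon dioxide path would lie below the other, both barriers taken in electronic energy above the reactant at its lowest located minimum at ωB97M-V/def2-TZVP//B3LYP-D3(BJ)/def2-SVP in the gas phase, came out 6.3 kcal/mol too small.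

In the calculation, the barrier in electronic energy above the reactant at its lowest located minimum at ωB97M-V/def2-TZVP//B3LYP-D3(BJ)/def2-SVP in the gas phase of the loss of a ketene path lies 18.3 kcal/mol above that of the loss of carbon dioxide path. The loss of carbon dioxide path is favoured over the loss of a ketene path, of the paths computed. One more pair of barriers belongs in these notes, from the method that supplied the geometries. The barrier in electronic energy above the reactant at its lowest located minimum at B3LYP-D3(BJ)/def2-SVP in the gas phase on the loss of a ketene path, 50.4 kcal/mol, is higher than that on the loss of carbon dioxide path, 31.9 kcal/mol. Next, the two product sides, each taken as separate molecules. The reaction energy in electronic energy between the separate, relaxed molecules of the two sides at ωB97M-V/def2-TZVP//B3LYP-D3(BJ)/def2-SVP in the gas phase on the loss of carbon dioxide path, -3.6 kcal/mol, is lower than that on the loss of a ketene path, 29.7 kcal/mol.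

Now the saddle points themselves. Three things to check at each one: how far the breaking bonds have come, how evenly they share the change, and where the charge sits on the four ring atoms. Bond orders are Wiberg bond orders in the IAO basis and charges are IAO charges, at B3LYP-D3(BJ)/def2-SVP. Along each path, the transition state is central in both paths. For the breaking bonds, the mean share of their change in bond order that the two breaking bonds have made at the transition state of the loss of carbon dioxide path, 60%, and that at the transition state of the loss of a ketene path, 60%, are about the same.

How evenly do the two bonds of each pair move? The synchronicity at the transition state of the loss of carbon dioxide path, 0.60, is smaller than that at the transition state of the loss of a ketene path, 0.83. Within the carbon dioxide pair, at the transition state of the loss of carbon dioxide path, C6-C1 is less advanced than C7-O3.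

Then the charges, atom by atom around the ring. Take the carbon with the ethyl and cyclobutyl groups: the charge on C7 at the transition state of the loss of carbon dioxide path, 0.27 e, is more negative than that at the transition state of the loss of a ketene path, 0.37 e. For its methylene neighbour, the charge on C6 at the transition state of the loss of carbon dioxide path, -0.38 e, is more positive than that at the transition state of the loss of a ketene path, -0.49 e. Across the ring sits the carbonyl carbon, and there the charge on C1 at the transition state of the loss of carbon dioxide path, 0.57 e, is more positive than that at the transition state of the loss of a ketene path, 0.46 e. That leaves the ring oxygen. The charge on O3 at the transition state of the loss of carbon dioxide path, -0.56 e, is more negative than that at the transition state of the loss of a ketene path, -0.39 e. Does the charge on O3 at the transition state go along with the barrier in this pair?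

In this pair the lower barrier in electronic energy above the reactant at its lowest located minimum at ωB97M-V/def2-TZVP//B3LYP-D3(BJ)/def2-SVP in the gas phase goes with the more negative charge on O3 at the transition state.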